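`C[C@@]1([N+](=O)[O-])C[C@@H:6]2[CH:7]=[CH:8][C@H:4]1[N:1]=[N:3]2`

Question: which bonds does this step change, and between which labelled atoms? Next to C4 stands a quaternary carbon bearing a methyl group and a nitro group, and next to C6 stands a methylene group, in the step as drawn: `C[C@@]1([N+](=O)[O-])C[C@@H:6]2[CH:7]=[CH:8][C@H:4]1[N:1]=[N:3]2>>C[C@@]1([N+](=O)[O-])C[CH:6]=[CH:7][CH:8]=[CH:4]1.[N:3]#[N:1]`. The step drawn here, read from left to right, is a retro-Diels-Alder loss of dinitrogen from the bridged adduct of an azine and an alkene or allene.

The reactant is a bicyclic compound whose bridgeheads, C4 and C6, are linked by three bridges. The first bridge is the pair N1 and N3, joined by a double bond. The second is the pair C7 and C8, also joined by a double bond. The third is the saturated pair of the quaternary carbon and the methylene group. The product side holds two separate molecules. One is dinitrogen, made up of N1 and N3. The other is a six-membered carbon ring with two double bonds, and it carries the methyl and nitro groups on its quaternary carbon. Two bonds break: C6-N3 and N1-C4. N3-N1 rises to a triple bond. C6-C7 rises to a double bond, and C4-C8 rises to a double bond. C8-C7 drops to a single bond. No two atoms are bonded on the product side that were unbonded in the reactant. The quaternary carbon now stands on the double bond at C4, and the methylene group stands on the double bond at C6.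

The geometries, the harmonic frequencies and the energies all come from one level, B3LYP-D3(BJ)/def2-SVP in the gas phase; in this class one molecule becomes two; a reaction energy here is the product side's energy less the reactant side's, taken between the separate, relaxed molecules of the two sides. This step has an electronic reaction energy of -36.0 kcal/mol; with zero-point energy it stands at -40.2 kcal/mol: a correction of -4.2 kcal/mol. Every vibration keeps some energy even at absolute zero, its zero-point energy; two molecules made from one have fewer vibrations together than the one had. For the 8,144 computed steps of whatever class in which one molecule becomes two, the largest with 24 non-hydrogen atoms, around a median of -3.8 kcal/mol, four in five of the corrections lie from -5.0 kcal/mol to -2.4 kcal/mol; a step of an unknown class can go by this: take 3.8 kcal/mol off its electronic reaction energy, give or take 1.4 kcal/mol. Set apart as this class, 538 counted steps show a median correction of -4.1 kcal/mol, with -4.4 kcal/mol to -3.8 kcal/mol for four in five; this step lies inside that range. To estimate the reaction energy with zero-point energy of a further step of this class, take 4.1 kcal/mol off its electronic reaction energy and allow 0.3 kcal/mol, as far as that range reaches from the median; a margin here is on the correction alone, not on the reaction energy's own accuracy. For this step the count of molecules alone leads to -39.8 kcal/mol, the calculation to -40.2 kcal/mol: a gap of 0.4 kcal/mol, inside the count's margin of 1.4 kcal/mol. With the class's median instead, -36.0 kcal/mol less 4.1 kcal/mol makes -40.1 kcal/mol, 0.1 kcal/mol away from the computed -40.2 kcal/mol, inside the class's margin of 0.3 kcal/mol; of the two the class's rule lands nearer.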